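What the forecaster could see: the structures, the bond that changes, the level, the medium and the question asked. What it could not see: any number of the calculation.

The step as drawn: `C[C@H:1]1[C:3](=O)[CH:6]=[C:4]1c1ccccc1>>C/[CH:1]=[C:4](/c1ccccc1)[CH:6]=[C:3]=O`.

Reading the left side first, there is a four-membered ring made of C1, C3, C6 and C4. C1 carries the methyl group and a hydrogen, C3 is the carbonyl carbon, C6 carries a hydrogen, and C4 carries the phenyl group. C6 and C4 share the ring double bond. On the right the ring is gone, and the same four carbons form an open chain, with C3 at the ketene end and C1 at the methyl end. Nothing enters or leaves: one molecule goes to one molecule. C3-C1 breaks. C4-C1 rises to a double bond, C6-C4 drops to a single bond, and C3-C6 rises to a double bond. C3 ends up double-bonded to both C6 and its oxygen.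

The step drawn here, read from left to right, is an electrocyclic ring opening of a cyclobutenone to a vinylketene.

From the two substituents one would expect some help for the opening. The forecaster reasoned that the methyl on C1 would act as a weak donor and would stabilise the partly broken bond. It assumed that this methyl would rotate outward and would add no cost at the saddle point, but it mistook the direction: the drawn product has the methyl cis to C6, so the rotation is inward. The forecaster argued that the phenyl on C4 would stay off the breaking bond and would act through conjugation. That conjugation with the developing diene should pull the barrier down as well. The forecaster guessed a single value for the free energy barrier along these lines. It expected C3-C1 to be stretched at the saddle point. The forecaster pictured cleavage of that bond and the shift of the pi electrons running together. The forecaster concluded that a nearly balanced profile and this concerted motion should put the saddle point midway along the path.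

That leaves three things to look up: the height of the climb, the stretch of the opening bond, and the place of the saddle point on the path.

Before the first energy, a convention: unless something else is named, an energy here is a free energy (low modes after Grimme, 1 M) at ωB97M-V/def2-TZVP on geometries from B3LYP-D3(BJ)/def2-SVP in the gas phase, and a barrier is counted from the reactant at its lowest located minimum. For the two ends of the step the calculation has a reaction energy in free energy (low modes after Grimme, 1 M) between the separate, relaxed molecules of the two sides at ωB97M-V/def2-TZVP//B3LYP-D3(BJ)/def2-SVP in the gas phase that comes to -0.2 kcal/mol.

How high is the climb to open this ring? On that height, keeping the structures of the saddle point and of the minima on both sides as B3LYP-D3(BJ)/def2-SVP gave them, the barrier in free energy (low modes after Grimme, 1 M) above the reactant at its lowest located minimum in the gas phase is 26.9 kcal/mol at B3LYP-D3(BJ)/def2-SVP, 29.0 kcal/mol at M06-2X/def2-TZVP, 31.3 kcal/mol at ωB97X-D/6-311+G(d,p), 30.8 kcal/mol at ωB97X-D/def2-TZVP and 29.8 kcal/mol at ωB97M-V/def2-TZVP. The blind forecast of 27.0 kcal/mol for the barrier in free energy (low modes after Grimme, 1 M) above the reactant at its lowest located minimum at ωB97M-V/def2-TZVP//B3LYP-D3(BJ)/def2-SVP in the gas phase came out 2.8 kcal/mol too low.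

Now the continuum media. Going from the gas phase to the SMD (solvation model based on density) continuum model of acetonitrile at B3LYP-D3(BJ)/def2-SVP, in electronic energy, raises the barrier, counted from the reactant at its lowest located minimum, by 2.4 kcal/mol. Going from the gas phase to the SMD (solvation model based on density) continuum model of toluene at B3LYP-D3(BJ)/def2-SVP, in electronic energy, raises the barrier, counted from the reactant at its lowest located minimum, by 1.4 kcal/mol.

Back to the geometry of the saddle point, which has a single imaginary frequency of 557i cm-1. For the opening bond the optimised structures have C3-C1 at 1.57 Å at the reactant end of the path and C3-C1 at 2.11 Å at the transition state. The forecast of 2.12 Å for C3-C1 came out 0.01 Å too long, which counts as a hit.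

What about the electrons? A second convention first: charges are IAO charges and bond orders are Wiberg bond orders in the IAO basis, at B3LYP-D3(BJ)/def2-SVP. The carbonyl carbon carries 0.37 e on C3 at the reactant end of the path and 0.40 e on C3 at the transition state. The methyl-bearing ring carbon carries -0.15 e on C1 at the reactant end of the path and -0.21 e on C1 at the transition state.

How far has each ring bond moved? The opening bond retains a bond order of 0.41 for C3-C1. The other ring bonds carry a bond order of 1.37 for C3-C6, a bond order of 1.30 for C4-C1 and a bond order of 1.32 for C6-C4. C3-C1 stands at 58% of its change in bond order. Along the path the bonds change in one stage. On where the saddle point sits along the path, the blind forecast that the transition state would be central holds: the saddle point is central.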